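The bonds to make and break are named by the labels of `C1O[C@H]1[CH2:9][OH:8]>>[H][H].C1O[C@H]1[CH:9]=[O:8]`: H8-H9 forms, C9-H9 breaks, O8-H8 breaks, and O8-C9 rises to a double bond. A hydrogen-hydrogen bond forms, a carbon-hydrogen bond breaks, a hydrogen-oxygen bond breaks and a carbon-oxygen single bond becomes a double bond: this step and the other members of its class, steps that start from one molecule, taken from two public data sets and computed anew, share this pattern of bonds. The sorting looks at the changing bonds and at which of them share an atom, at nothing beyond in the molecule; the members hold up to 9 non-hydrogen atoms.

The reactant `[OH:8][CH2:9][C@H]1CO1` is a single molecule: a three-membered ring of two carbon atoms and one oxygen atom, with a hydroxymethyl group on one ring carbon, which is the stereocentre as drawn. All the reacting atoms belong to this side chain. C9 is the carbon of the side chain; it is bonded to the ring carbon, to O8, to H9 and to a second hydrogen that carries no label. O8 is a hydroxyl oxygen, bonded to C9 and H8. H9 and H8 start on neighbouring atoms, one on carbon and one on oxygen. At the saddle point H9, C9, O8 and H8 form a ring of four atoms. The products are two: the hydrogen molecule `[H][H]`, made of H8 and H9, and the aldehyde `[O:8]=[CH:9][C@H]1CO1`, in which C9 bears the unnamed hydrogen and a doubly bonded O8.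

Geometries from B3LYP-D3(BJ)/def2-SVP; on them electronic energies in the gas phase, barriers from the minimum at the reactant end of the path. At B3LYP-D3(BJ)/def2-SVP this step's barrier is 92.3 kcal/mol, at ωB97M-V/def2-TZVP 94.1 kcal/mol: a move by +1.8 kcal/mol. That move has a median of +2.6 kcal/mol in its class (106 steps computed alike) and runs from +1.9 kcal/mol to +5.4 kcal/mol in eight of ten: this step lies under the lower end of that span. The class's median move, +2.6 kcal/mol, is smaller than the allowance, so it is the allowance that counts; for a next step of this class computed alike, add the class's median to its barrier at B3LYP-D3(BJ)/def2-SVP and allow 2.8 kcal/mol either way for the barrier at ωB97M-V/def2-TZVP: it held in eight of ten or more of these steps. This step's own barriers, 92.3 kcal/mol at B3LYP-D3(BJ)/def2-SVP and 94.1 kcal/mol at ωB97M-V/def2-TZVP, differ by 1.8 kcal/mol; once the median is added the distance is 0.8 kcal/mol (the sum: 94.9 kcal/mol): within the allowance; the allowance is the longer of the span's two sides from the median, so a step beyond the end nearer the median can still lie within the allowance. This step is itself among the 106 steps counted.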